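The forecaster could see two drawn molecules, the drawn product, and the list of bonds that change. It could see no length, no energy, no charge, and no geometry of the saddle point. Everything it said had to come from the connectivity alone.

What does that connectivity show? Partner A is `Cl[C:5]1=[CH:9][CH:1]=[CH:8]C1`, which bears C1, C5, C8 and C9, and partner B is `[CH2:3]=[CH:6]C#N`, which bears C3 and C6. Partner A is a five-membered ring with two conjugated double bonds, a chlorine atom on C5 and one methylene group that closes the ring between C5 and C8. Partner B is a two-carbon alkene with a cyano group on C6 and a free methylene end at C3. In the product, `N#C[C@@H:6]1[CH2:3][C@H:8]2[CH:1]=[CH:9][C@:5]1(Cl)C2`, the new bonds C5-C6 and C8-C3 join the two molecules into a bicycle. C5-C9, C1-C8 and C6-C3 each drop to a single bond, while C9-C1 rises to a double bond. The reacting atoms form a ring of six atoms at the transition state, and the path treated here is the exo one.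

Which of the two new bonds did the forecaster picture as the shorter one at the saddle point? The forecaster reasoned that the cyano group would polarise the alkene toward its methylene end, so that C3 should be the better carbon for bond making. It therefore expected the contact of C8 with C3 to be the tighter of the two. The forecaster argued that the other contact would join two substituted carbons, one with chlorine and one with the cyano group, and that the orbital match there should be weaker. It expected that contact to stay stretched.

How high did it think the climb would be? The forecaster judged that an alkene with a cyano group should react readily with a cyclic diene. It thought that the chlorine on the carbon that becomes quaternary would add to the cost.

Where on the path did it put the saddle point? The forecaster reasoned that both new bonds would still be long there, and that the diene should keep much of its pi character, so it guessed an early transition state.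

Now the optimised saddle point, one contact at a time. On the chlorine-bearing side the structure has C5-C6 at 2.45 Å at the transition state. For this contact, the forecast of 2.45 Å for C5-C6 came out exactly right, which counts as a hit.

On the methylene side of partner B the geometry shows C8-C3 at 2.06 Å. The forecast of 2.10 Å for C8-C3 came out 0.04 Å too long, which counts as a hit.

What moves in the mode that carries the system over the top? The saddle point has a single imaginary frequency of 473i cm-1. Within that motion, of the stretching of the two forming bonds in the imaginary mode, C8-C3 makes up 70%.

Next comes the energy, and a convention is needed for it: the level is ωB97M-V/def2-TZVP//B3LYP-D3(BJ)/def2-SVP in the gas phase and the energies are given in electronic energy, unless something else is named; a barrier is counted from the separated molecules. With the geometry's own method the climb comes out as a barrier in electronic energy above the separated molecules at B3LYP-D3(BJ)/def2-SVP in the gas phase that comes to 9.0 kcal/mol. That number can be taken apart into what each partner pays and what the pair gets back: the 16.3 kcal/mol of electronic energy to distort partner A, the 9.7 kcal/mol of electronic energy to distort partner B and the electronic interaction energy of -17.0 kcal/mol between them add up to the barrier of 9.0 kcal/mol in electronic energy above the separated molecules at B3LYP-D3(BJ)/def2-SVP in the gas phase. The single-point calculation on the same geometry yields a barrier in electronic energy above the separated molecules at ωB97M-V/def2-TZVP//B3LYP-D3(BJ)/def2-SVP in the gas phase that comes to 15.1 kcal/mol. On the height of the climb, the blind forecast of 17.0 kcal/mol for the barrier in electronic energy above the separated molecules at ωB97M-V/def2-TZVP//B3LYP-D3(BJ)/def2-SVP in the gas phase came out 1.9 kcal/mol too high, which counts as a hit.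

Beyond the top lies the bicycle, and the whole reaction comes with a -31.3 kcal/mol reaction energy in electronic energy between the separate, relaxed molecules of the two sides at ωB97M-V/def2-TZVP//B3LYP-D3(BJ)/def2-SVP in the gas phase.

How far along is the bonding at the saddle point? One remark on the measure used: the charges are IAO charges and the bond orders are of Wiberg's kind, in the IAO basis, at B3LYP-D3(BJ)/def2-SVP. By that measure, C5-C6 has covered 27% of the way to its product bond order at the transition state, and C8-C3 has covered 47% of the way to its product bond order. Over both contacts, the two forming bonds have made 37% of their change in bond order on average. The former double bonds of partner A show a bond order of 1.43 for C5-C9 and a bond order of 1.37 for C1-C8. As to the place of the saddle point on the path, the blind forecast that the transition state would be early holds: this is an early transition state.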